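Start with the drawing, and look at what sits on the reacting atoms: `CCC[CH2:6][OH:9].C1C[C:4](=[O:2])CCO1>>CCC[CH:6]=[O:9].C1C[CH:4]([OH:2])CCO1`. C6 carries the propyl chain, the oxygen O9 with its hydrogen H9, and the hydrogen H6. C4 is the carbonyl carbon of the ketone, double-bonded to O2, with a methylene group on each side. The ketone ring has six atoms, one of them an oxygen, and that oxygen stands two carbons away from C4.

What must change? H6-C6 and O9-H9 break, while H6-C4 and H9-O2 form. C6-O9 rises to a double bond, and C4-O2 drops to a single bond. The step drawn here, read from left to right, is an uncatalysed transfer of two hydrogens from an alcohol to a carbonyl group.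

What would you expect from the structures alone? The forecaster pictured H6 crossing a bare gap between two carbons while H9 shuttled between the two oxygens. The forecaster reasoned that no metal or acid would help the transfer. The forecaster judged that neither the propyl chain nor the ring oxygen would change the barrier much. For the balance of the step, the forecaster reasoned that the ketone would be stabilized more by its two alkyl groups than the aldehyde by its one. It assumed that the secondary alcohol would gain no matching stability over the primary one. It concluded that the step should cost energy overall.

So how high is the climb? Here the level is ωB97M-V/def2-TZVP//B3LYP-D3(BJ)/def2-SVP in the gas phase, energies are told in electronic energy and a barrier is measured from the separated molecules, save where something else is named. For this step the calculation gives a 28.3 kcal/mol barrier above the separated molecules, in electronic energy at ωB97M-V/def2-TZVP//B3LYP-D3(BJ)/def2-SVP in the gas phase. The blind forecast of 40.0 kcal/mol for the barrier in electronic energy above the separated molecules at ωB97M-V/def2-TZVP//B3LYP-D3(BJ)/def2-SVP in the gas phase proved 11.7 kcal/mol too high.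

Is that the one barrier you should quote? Walk along the kinds of energy and see. The next entry is a 25.2 kcal/mol barrier above the separated molecules, in electronic energy with zero-point energy at ωB97M-V/def2-TZVP//B3LYP-D3(BJ)/def2-SVP in the gas phase. With enthalpy you meet a 24.5 kcal/mol barrier above the separated molecules, in enthalpy at ωB97M-V/def2-TZVP//B3LYP-D3(BJ)/def2-SVP in the gas phase. And with free energy? The same saddle point now stands at a 37.5 kcal/mol barrier above the separated molecules, in free energy (harmonic, 1 atm) at ωB97M-V/def2-TZVP//B3LYP-D3(BJ)/def2-SVP in the gas phase.

The treatment of low modes after Grimme gives each vibration an entropy between that of a harmonic oscillator and that of a free rotor, the closer to the rotor the softer the vibration, while zero-point energy and enthalpy stay harmonic. This treatment yields a 38.6 kcal/mol barrier above the separated molecules, in free energy (low modes after Grimme, 1 atm) at ωB97M-V/def2-TZVP//B3LYP-D3(BJ)/def2-SVP in the gas phase. Now change the standard state, and the harmonic count gives a 35.6 kcal/mol barrier above the separated molecules, in free energy (harmonic, 1 M) at ωB97M-V/def2-TZVP//B3LYP-D3(BJ)/def2-SVP in the gas phase. The Grimme count answers with a 36.7 kcal/mol barrier above the separated molecules, in free energy (low modes after Grimme, 1 M) at ωB97M-V/def2-TZVP//B3LYP-D3(BJ)/def2-SVP in the gas phase.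

And where do you start counting? So far you have stood at the separated molecules. Move the zero to the complex, and the calculation shows a 36.1 kcal/mol barrier above the complex of the two partners, in electronic energy at ωB97M-V/def2-TZVP//B3LYP-D3(BJ)/def2-SVP in the gas phase. From that same zero the free-energy count comes to a 33.9 kcal/mol barrier above the complex of the two partners, in free energy (harmonic, 1 atm) at ωB97M-V/def2-TZVP//B3LYP-D3(BJ)/def2-SVP in the gas phase.

Where does the step lead? The blind forecast of 5.0 kcal/mol for the reaction energy in electronic energy between the separate, relaxed molecules of the two sides at ωB97M-V/def2-TZVP//B3LYP-D3(BJ)/def2-SVP in the gas phase proved 3.7 kcal/mol too high. The step has a 1.3 kcal/mol reaction energy between the separate, relaxed molecules of the two sides, in electronic energy at ωB97M-V/def2-TZVP//B3LYP-D3(BJ)/def2-SVP in the gas phase. Its path has a 2.7 kcal/mol reaction energy between the minima at the two ends of the path, in electronic energy at ωB97M-V/def2-TZVP//B3LYP-D3(BJ)/def2-SVP in the gas phase. Next comes a 3.5 kcal/mol reaction energy between the minima at the two ends of the path, in electronic energy at B3LYP-D3(BJ)/def2-SVP in the gas phase.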